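`c1ccc(C[C:8](=[CH2:6])/[CH:10]=[CH:2]\[CH:7]=[CH:4]/[CH3:9])cc1`

How high is the barrier for this hydrogen move, and which of its numbers should I quote?

Start with what sits at the two ends of the chain. C9 is a methyl carbon attached to C4. C6 is a methylene end attached to C8, and C8 also carries the benzyl group. Here is the step as drawn: `c1ccc(C[C:8](=[CH2:6])/[CH:10]=[CH:2]\[CH:7]=[CH:4]/[CH3:9])cc1>>c1ccc(C/[C:8]([CH3:6])=[CH:10]/[CH:2]=[CH:7]\[CH:4]=[CH2:9])cc1`. H9 leaves C9, so H9-C9 breaks and H9-C6 forms. C9-C4, C7-C2 and C10-C8 each rise to a double bond, while C4-C7, C2-C10 and C8-C6 each drop to a single bond.

The step drawn here, read from left to right, is a [1,7]-sigmatropic hydrogen shift.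

From the structures alone, the forecaster pictured the triene coiling into a helix so that the methyl end and the methylene end meet. It reasoned that the hydrogen would cross in one step with no intermediate. The benzyl group should stay a spectator. The forecaster expected the transfer to be fairly easy. For the energy of the whole step, the forecaster expected the new trisubstituted alkene at C8 to be stabilizing. It reasoned that trading an internal alkene for a terminal vinyl group would cost about as much. It concluded that the step should be nearly thermoneutral and tip slightly downhill.

One convention comes in here: energies are given in electronic energy at ωB97M-V/def2-TZVP//B3LYP-D3(BJ)/def2-SVP in the gas phase, unless something else is named, and a barrier is counted from the reactant at its lowest located minimum. The calculation gives a barrier of 25.3 kcal/mol in electronic energy above the reactant at its lowest located minimum at ωB97M-V/def2-TZVP//B3LYP-D3(BJ)/def2-SVP in the gas phase. The blind forecast of 23.0 kcal/mol for the barrier in electronic energy above the reactant at its lowest located minimum at ωB97M-V/def2-TZVP//B3LYP-D3(BJ)/def2-SVP in the gas phase was 2.3 kcal/mol too low.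

That is the bare electronic figure, and the same saddle point has other correct figures. Zero-point energy comes next, with a barrier of 22.8 kcal/mol in electronic energy with zero-point energy above the reactant at its lowest located minimum at ωB97M-V/def2-TZVP//B3LYP-D3(BJ)/def2-SVP in the gas phase. The enthalpy picture brings a barrier of 21.8 kcal/mol in enthalpy above the reactant at its lowest located minimum at ωB97M-V/def2-TZVP//B3LYP-D3(BJ)/def2-SVP in the gas phase. For free energy, the harmonic treatment yields a barrier of 24.3 kcal/mol in free energy (harmonic, 1 atm) above the reactant at its lowest located minimum at ωB97M-V/def2-TZVP//B3LYP-D3(BJ)/def2-SVP in the gas phase. Treating the low modes after Grimme leaves a barrier of 24.0 kcal/mol in free energy (low modes after Grimme, 1 atm) above the reactant at its lowest located minimum at ωB97M-V/def2-TZVP//B3LYP-D3(BJ)/def2-SVP in the gas phase.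

A standard state is the reference concentration assigned to each species when a free energy is quoted. With that reference changed, the harmonic treatment stands at a barrier of 24.3 kcal/mol in free energy (harmonic, 1 M) above the reactant at its lowest located minimum at ωB97M-V/def2-TZVP//B3LYP-D3(BJ)/def2-SVP in the gas phase. The low-mode treatment stands at a barrier of 24.0 kcal/mol in free energy (low modes after Grimme, 1 M) above the reactant at its lowest located minimum at ωB97M-V/def2-TZVP//B3LYP-D3(BJ)/def2-SVP in the gas phase.

Now for where the step leads. The path ends show a -0.5 kcal/mol reaction energy in electronic energy between the minima at the two ends of the path at B3LYP-D3(BJ)/def2-SVP in the gas phase. The same ends also show a 0.0 kcal/mol reaction energy in electronic energy between the minima at the two ends of the path at ωB97M-V/def2-TZVP//B3LYP-D3(BJ)/def2-SVP in the gas phase. The separate molecules show a -3.7 kcal/mol reaction energy in electronic energy between the separate, relaxed molecules of the two sides at ωB97M-V/def2-TZVP//B3LYP-D3(BJ)/def2-SVP in the gas phase. The blind forecast of -2.0 kcal/mol for the reaction energy in electronic energy between the separate, relaxed molecules of the two sides at ωB97M-V/def2-TZVP//B3LYP-D3(BJ)/def2-SVP in the gas phase was 1.7 kcal/mol too high, which counts as a hit.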